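`C[C:1]#[N+:4][CH2-:8].CS[C:2](C)=[CH2:9]>>CS[C@:2]1(C)[C:1](C)=[N:4][CH2:8][CH2:9]1`

`C[C:1]#[N+:4][CH2-:8].C[C:2](C=O)=[CH2:9]>>C[C:1]1=[N:4][CH2:8][CH2:9][C@:2]1(C)C=O`

One class holds both reactions shown: taken from left to right as drawn, either one is a 1,3-dipolar cycloaddition of a nitrile ylide to an alkene.

Single change between the two: the group on C2 is methylthio in the methylthio member and formyl in the formyl member. Left-hand side of each: two separate molecules, the nitrile ylide, with a plus charge on N4 and a minus charge on C8, and the alkene, with its double bond C2-C9. Right-hand side of each: one molecule, a five-membered ring of C1, N4, C8, C9 and C2. New on the right: C1-C2 forms and C8-C9 forms. Gone on the right: C2-C9 drops to a single bond, the carbon-nitrogen triple bond of the ylide is a double bond in the ring, and both formal charges have disappeared. The changed group sits directly on C2, one of the atoms whose bonds change, on both sides of each reaction.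

Reactants and products keep their gas-phase structures, and the solvent model is applied to these in a single-point calculation; for both members the reaction energy is taken between the separate, relaxed molecules of the two sides, right-hand side less left-hand side; what is compared throughout is the electronic reaction energy at B3LYP-D3(BJ)/def2-SVP; two reaction energies within 1.0 kcal/mol of each other are too close to call; otherwise the more negative one is named as the lower.

In the gas phase, -72.7 kcal/mol is computed as the reaction energy of the methylthio member, -66.6 kcal/mol as that of the formyl member; the two differ by 6.1 kcal/mol, with the methylthio member the lower.

Taken in a conductor-like polarizable continuum model of toluene, the reaction energy is -72.3 kcal/mol in the methylthio member's case and -66.4 kcal/mol in the formyl member's; the two differ by 5.9 kcal/mol, with the methylthio member the lower.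

Subtracting the methylthio member's reaction energy from the formyl member's gives the energy of a formal exchange: the formyl member's reaction forwards, the methylthio member's backwards.

The methylthio member's reaction energy shifts by +0.4 kcal/mol between the gas phase and the conductor-like model of toluene; the formyl member's shifts by +0.2 kcal/mol; the difference reads +6.1 kcal/mol in the gas phase and +5.9 kcal/mol in the conductor-like model of toluene and so changes by 0.2 kcal/mol.

In this class, where 149 pairs of 176 reactions are counted, the median sizes are 0.3 kcal/mol for the shift of a reaction energy and 0.2 kcal/mol for the change of a difference; in eight pairs out of ten the change stays at 0.3 kcal/mol or less; of 115 pairs with a lower member in the gas phase, that member is still the lower in the conductor-like model of toluene in 113, the other one in none, and the call is too close in 2; this pair was itself counted.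

In the case of one more pair from this class, the difference in the gas phase is kept as the estimate in the conductor-like model of toluene, with 0.3 kcal/mol either way covering eight cases out of ten; the ranking is kept in 113 of 115 ranked pairs; one reaction energy alone shifts by 0.3 kcal/mol in the median, more than the 0.2 kcal/mol of a difference but short of double; agreement between the two settings is counted; the accuracy of the continuum model is a separate matter.

The rule, applied to this pair, misses by 0.2 kcal/mol, within the 0.3 kcal/mol allowed; the ranking is the same both times: the methylthio member lies lower in the gas phase and in the conductor-like model of toluene.

How often such an estimate holds was counted on some computed cases of the class; for further cases it may hold less often.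

With the geometries unchanged, a better level, ωB97M-V/def2-TZVP, gives gas-phase reaction energies of -78.6 kcal/mol for the methylthio member and -73.8 kcal/mol for the formyl member.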